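A: How high is the barrier of this step, and how much does that number depend on the level of theory?

B: Start with the drawing: `[CH:8]#[N+:4][S-:1].CO/[CH:6]=[CH:3]/C=O>>CO[C@H:6]1[CH:8]=[N:4][S:1][C@@H:3]1C=O`. In the first molecule, C8 carries one hydrogen and is joined to N4, and N4 is joined to S1. N4 has a formal positive charge and S1 a formal negative charge. In the second molecule, C6 bears the methoxy group and C3 bears the carbonyl group, with a double bond between C6 and C3. On the product side, C8-C6 and S1-C3 are the two new bonds, and C6-C3 drops to a single bond. C8-N4 is drawn triple on the left and double on the right. The ring of the product holds five atoms: C3, S1, N4, C8 and C6.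

The step drawn here, read from left to right, is a 1,3-dipolar cycloaddition of a nitrile sulfide to an alkene.

The saddle point and the minima on both sides were optimised at B3LYP-D3(BJ)/def2-SVP, and every other level here is a single point on those geometries. The saddle point has the s-cis shape: the oxygen of the carbonyl group on C3 lies on the same side of its bond to C3 as the double bond C6-C3.

What follows is electronic energy at B3LYP-D3(BJ)/def2-SVP in the gas phase wherever nothing else is named, with each barrier counted from the separated molecules. How high, then, is the barrier? The calculation finds a 6.2 kcal/mol barrier in electronic energy above the separated molecules at B3LYP-D3(BJ)/def2-SVP in the gas phase.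

What do the other levels give for this saddle point? Next comes a 6.4 kcal/mol barrier in electronic energy above the separated molecules at B3LYP-D3(BJ)/6-31G(d)//B3LYP-D3(BJ)/def2-SVP in the gas phase. A change of method brings an 11.3 kcal/mol barrier in electronic energy above the separated molecules at M06-2X/6-311+G(d,p)//B3LYP-D3(BJ)/def2-SVP in the gas phase. The remaining level yields a 13.6 kcal/mol barrier in electronic energy above the separated molecules at ωB97X-D/def2-TZVP//B3LYP-D3(BJ)/def2-SVP in the gas phase.

Now the two ends of the step, the reactants and the product. What separates them? The starting value is a reaction energy in electronic energy between the separate, relaxed molecules of the two sides at B3LYP-D3(BJ)/def2-SVP in the gas phase that comes to -33.5 kcal/mol. Next stands a reaction energy in electronic energy between the separate, relaxed molecules of the two sides at B3LYP-D3(BJ)/6-31G(d)//B3LYP-D3(BJ)/def2-SVP in the gas phase that comes to -35.6 kcal/mol. Then comes a reaction energy in electronic energy between the separate, relaxed molecules of the two sides at M06-2X/6-311+G(d,p)//B3LYP-D3(BJ)/def2-SVP in the gas phase that comes to -37.6 kcal/mol. The remaining level has a reaction energy in electronic energy between the separate, relaxed molecules of the two sides at ωB97X-D/def2-TZVP//B3LYP-D3(BJ)/def2-SVP in the gas phase that comes to -37.6 kcal/mol.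

And how large is each shift of the barrier, measured from the level of the geometry? Take the levels in the same order. Going from B3LYP-D3(BJ)/def2-SVP to B3LYP-D3(BJ)/6-31G(d)//B3LYP-D3(BJ)/def2-SVP, in electronic energy in the gas phase, moves the barrier, counted from the separated molecules, by 0.1 kcal/mol, which counts as about the same. Next, going from B3LYP-D3(BJ)/def2-SVP to M06-2X/6-311+G(d,p)//B3LYP-D3(BJ)/def2-SVP, in electronic energy in the gas phase, raises the barrier, counted from the separated molecules, by 5.1 kcal/mol. Finally, going from B3LYP-D3(BJ)/def2-SVP to ωB97X-D/def2-TZVP//B3LYP-D3(BJ)/def2-SVP, in electronic energy in the gas phase, raises the barrier, counted from the separated molecules, by 7.4 kcal/mol.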